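`COC(=O)O[C:2]1=[CH:5][CH2:4][N:7]=[N:3][CH2:6]1`

Reacting carbons as drawn: C4 and C6, two ring methylene carbons, each bonded to one nitrogen of the ring's nitrogen-nitrogen double bond, N7 on C4 and N3 on C6: `COC(=O)O[C:2]1=[CH:5][CH2:4][N:7]=[N:3][CH2:6]1>>COC(=O)O[C:2]([CH:5]=[CH2:4])=[CH2:6].[N:7]#[N:3]`. As drawn, from left to right, this step is a retro-Diels-Alder loss of dinitrogen from a 3,6-dihydropyridazine to a diene. Left side, one molecule: a six-membered ring running C2, C5, C4, N7, N3, C6, with its carbon-carbon double bond between C2 and C5. On the carbon side, C4 has C5 as neighbour, and C5 carries one hydrogen. C6 has C2 as neighbour, and C2 carries the ring's one substituent, a methyl carbonate group bonded through an oxygen. Right side, two molecules. One is the open-chain diene, a row of C4, C5, C2 and C6 with methylene carbons at both ends and the carbonate oxygen on C2. The other is dinitrogen, made of N7 and N3. C4-N7 breaks and C6-N3 breaks, which opens the ring and frees the two nitrogens as one molecule. No new bond joins atoms that were apart on the left. C4-C5 rises to a double bond, C2-C6 rises to a double bond, and C5-C2 drops to a single bond. N3-N7, double in the ring, is a triple bond in dinitrogen.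

The geometries come from B3LYP-D3(BJ)/def2-SVP and stay the same at both levels; by reaction energy is meant the difference between the separate, relaxed molecules of the two sides; all energies are electronic energies in the gas phase. For this step the calculation gives a reaction energy of -35.9 kcal/mol at B3LYP/def2-SVP and of -32.0 kcal/mol at B3LYP-D3(BJ)/def2-SVP, a shift of +3.9 kcal/mol. Among the 345 steps counted for this class, shifts run from +3.3 kcal/mol to +5.6 kcal/mol in eight cases of ten, with a median of +3.9 kcal/mol; among those counted, this step lies inside that span. With a further step of this class in hand, its reaction energy at B3LYP/def2-SVP plus 3.9 kcal/mol stands for the one at B3LYP-D3(BJ)/def2-SVP, allowing 1.7 kcal/mol (how far the span above reaches from its median); the margin tells how well the one level can stand in for the other in this class, not how accurate either is. Worked on this step, -35.9 kcal/mol plus 3.9 kcal/mol makes -32.0 kcal/mol: the value at B3LYP-D3(BJ)/def2-SVP, to the tenth.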